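Question: what does the step `Cl[C:9]([CH:5]=[C:10]=[O:2])=[O:7].Cl[C:1]#[CH:8]>>Cl[c:9]1[cH:5][c:10](=[O:2])[c:1](Cl)[cH:8][o:7]1` make and break, and where does it stand among the steps of its class?

In `[O:2]=[C:10]=[CH:5][C:9](=[O:7])Cl` the reacting carbon C10 is the ketene carbon, bearing O2, and next to it stands C5, a carbon with one hydrogen; C5 is bonded to C9, the carbon of an acid chloride group, whose oxygen O7 is the other reacting atom. In `[CH:8]#[C:1]Cl`, chloroethyne, C1 bears the chlorine and C8 the hydrogen.

The step drawn here, read from left to right, is a [4+2] cycloaddition of an alpha-oxoketene with an alkyne to a 4H-pyran-4-one.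

Two bonds form, O7-C8 and C10-C1, and none breaks. O7-C9 drops to a single bond, C9-C5 rises to a double bond, and C5-C10 drops to a single bond. C8-C1 drops to a double bond. The product `[O:2]=[c:10]1[cH:5][c:9](Cl)[o:7][cH:8][c:1]1Cl` has a six-membered ring holding one oxygen. In it O7 stands between C9, which bears the chlorine of the acid chloride, and C8, which bears hydrogen; the carbonyl carbon C10 stands between C5 and C1, and C1 bears the other chlorine.

Each reaction energy is taken between the separate, relaxed molecules of the two sides; both levels are run on one set of geometries, from B3LYP-D3(BJ)/def2-SVP; the energies are electronic, in the gas phase. From B3LYP-D3(BJ)/def2-SVP to ωB97M-V/def2-TZVP this step's reaction energy goes from -53.7 kcal/mol to -49.8 kcal/mol, a shift of +3.9 kcal/mol. Among the 277 steps counted for this class, the shift has a median of +6.0 kcal/mol, eight of ten from +4.5 kcal/mol to +7.2 kcal/mol; this step is among those counted and lies under that span. On a further step of the class, add 6.0 kcal/mol to its reaction energy at B3LYP-D3(BJ)/def2-SVP to estimate the one at ωB97M-V/def2-TZVP, usually to within 1.5 kcal/mol (how far the span above reaches from its median); the margin tells how well the one level can stand in for the other in this class, not how accurate either is. Worked on this step, -53.7 kcal/mol plus 6.0 kcal/mol makes -47.7 kcal/mol, where ωB97M-V/def2-TZVP gives -49.8 kcal/mol, a gap of 2.1 kcal/mol, outside the margin.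

How often such an estimate holds was counted on some computed cases of the class; for further cases it may hold less often.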